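Question: how does the ring-closing step `C[Si](C)(C)[N:3]=[N+:1]=[N-:2].CC[C:7]#[CH:5]>>CC[c:7]1[n:2][n:1][n:3]([Si](C)(C)C)[cH:5]1` run, what does its transition state look like, and how high is its barrier?

Start with the drawn structures. Partner A is `C[Si](C)(C)[N:3]=[N+:1]=[N-:2]`, which bears N1, N2 and N3, and partner B is `[CH:5]#[C:7]CC`, which bears C5 and C7. In partner A, N3 carries the trimethylsilyl group, N1 is the central atom with the formal positive charge, and N2 is the free end with the formal negative charge. In partner B, C5 bears only a hydrogen atom and C7 bears the ethyl group. N3-C5 forms and N2-C7 forms, so a ring closes; the product `CCc1cn([Si](C)(C)C)nn1` has a ring of five atoms.

What would one say without any number? The forecaster reasoned that neither partner carries a strongly activating group. It reasoned that the ethyl group should be only a weak donor, and that the silyl group should feed some electron density into the azide unit. The climb was therefore expected to be that of a simple pair of this kind, and counting from the complex should add something to it. For the geometry, the forecaster pictured both new bonds as still long and unequal. It mistook N2 for the most nucleophilic atom of its partner, though an azide's nucleophilic end is the substituted nitrogen, here N3; it also thought that N2 should be the least encumbered, and that the ethyl group on C7 would be small enough to let it approach. The bond from the silyl-bearing N3 was expected to trail, so N2-C7 was guessed to be the shorter and more developed of the two.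

Now the transition state, where the reacting atoms form a ring of five atoms. In the optimised structure, N3-C5 at the transition state, 2.16 Å, and N2-C7, 2.16 Å, are about the same. The blind forecast of 2.28 Å for N3-C5 at the transition state is 0.12 Å longer than the calculated value and counts as a hit. For the other new bond, the forecast of 2.20 Å for N2-C7 is 0.04 Å longer than the calculated value and counts as a hit.

How far has each bond come? A word on definitions: the charges are IAO charges and the bond orders are of Wiberg's kind, in the IAO basis, at B3LYP-D3(BJ)/def2-SVP. By that yardstick, N3-C5 has covered 24% of the way to its product bond order at the transition state, and N2-C7 has covered 23% of the way to its product bond order. Along the path N3-C5 and N2-C7 change together. On the question of sequence, the blind forecast that N2-C7 would be further along than N3-C5 at the transition state does not hold: at the transition state, N3-C5 and N2-C7 are about equally far along. As to its place on the path, this is an early transition state.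

Which partner gives electrons? The calculation finds a net charge of 0.00 e on partner A at the transition state.

Finally the energies, with their convention: barriers are counted from the complex of the two partners; unless something else is named they are given in electronic energy, in the gas phase, at ωB97M-V/def2-TZVP//B3LYP-D3(BJ)/def2-SVP. The climb comes out as a 26.7 kcal/mol barrier in electronic energy above the complex of the two partners at ωB97M-V/def2-TZVP//B3LYP-D3(BJ)/def2-SVP in the gas phase. The step ends with a -62.7 kcal/mol reaction energy in electronic energy between the minima at the two ends of the path at ωB97M-V/def2-TZVP//B3LYP-D3(BJ)/def2-SVP in the gas phase. Regarding the height, the blind forecast of 26.0 kcal/mol for the barrier in electronic energy above the complex of the two partners at ωB97M-V/def2-TZVP//B3LYP-D3(BJ)/def2-SVP in the gas phase lies 0.7 kcal/mol under the calculated value and counts as a hit.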